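Which bonds change in the step `C[C:4](=[CH2:8])[CH2:6][B-:9](F)(F)[N+:3](C)=[CH2:1]>>C[C:4]([CH2:8][CH2:1][N:3](C)[B:9](F)F)=[CH2:6]`, and what barrier does it carry? Boron B9 bears two fluorine atoms and the methylene carbon C6, is joined to N3, and carries the formal negative charge. N3 carries the formal positive charge, bears a methyl group and is double-bonded to the methylene carbon C1. C6 is joined to C4, which bears a methyl group and is double-bonded to the terminal methylene carbon C8. As drawn, from left to right, this step is a transfer of the allyl group from boron to the imine carbon within the adduct of an allylborane with an imine, over a ring of six, giving an aminoborane. The new carbon-carbon bond C8-C1 forms between the two methylene ends, and C6-B9 breaks. C8-C4 drops to a single bond, C4-C6 rises to a double bond, and N3-C1 drops to a single bond. In the product `[CH2:6]=[C:4](C)[CH2:8][CH2:1][N:3](C)[B:9](F)F` the formal charges are gone: B9 bears two fluorine atoms and N3, while N3 bears B9, a methyl group and C1. C1 and C8 now form a two-carbon link between N3 and C4, and C6 is a terminal methylene carbon. Gas phase, electronic energies, barriers from the reactant at its lowest located minimum; the geometries come from B3LYP-D3(BJ)/def2-SVP. From M06-2X/def2-TZVP to ωB97M-V/def2-TZVP this step's barrier goes from 6.3 kcal/mol to 6.9 kcal/mol: by +0.6 kcal/mol. In its class the 192 steps computed alike have a median move of +0.9 kcal/mol; eight of ten are found in the span from +0.5 kcal/mol to +1.2 kcal/mol: this step lies inside that span. For a next step computed alike expect the barrier at ωB97M-V/def2-TZVP within 0.4 kcal/mol of its barrier at M06-2X/def2-TZVP plus the class's median: in eight of ten cases or more a counted step stayed within the allowance. With no median added, this step's two barriers, 6.3 kcal/mol and 6.9 kcal/mol, are 0.6 kcal/mol apart; the sum with the median, 7.2 kcal/mol, is 0.3 kcal/mol off, within the allowance. This step is itself among the 192 steps counted.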